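`CC(=O)N(C)[C:6]1=[CH:1][C@@H:3](C)[N:9]=[N:7][CH2:2]1`

A: C6 carries the nitrogen of an amide, and that nitrogen bears a methyl group and an acetyl group. C6 also has a double bond to C1, which carries one hydrogen.

B: And at the other ring atoms?

A: C3 is bonded to C1 and N9, and it bears a methyl group and one hydrogen. C2 is a methylene group between C6 and N7. N7 and N9 share a double bond, and the six-membered ring runs C6, C1, C3, N9, N7, C2.

B: Write out the whole step.

A: The step as drawn is `CC(=O)N(C)[C:6]1=[CH:1][C@@H:3](C)[N:9]=[N:7][CH2:2]1>>CC(=O)N(C)[C:6](/[CH:1]=[CH:3]/C)=[CH2:2].[N:9]#[N:7]`.

B: What leaves the ring?

A: The two ring nitrogens leave as `[N:9]#[N:7]`. C3-N9 breaks, and C2-N7 breaks.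

B: What remains of the carbon skeleton?

A: An open chain remains, `[CH2:2]=[C:6](/[CH:1]=[CH:3]/C)N(C)C(C)=O`, with C2 as a methylene end and the methyl group still on C3.

B: Where do the double bonds stand in that chain?

A: C6-C2 rises to a double bond, and C3-C1 rises to a double bond. C1-C6 drops to a single bond, and the product is a diene.

B: Does the amide take part?

A: Its nitrogen stays on C6, and none of the bonds inside the amide group changes. C6 is an inner carbon of the diene.

B: What becomes of the stereocentre at C3?

A: It is gone in the product. C3 now has a double bond to C1, drawn trans.

B: And the bond between the two nitrogens?

A: The N7-N9 double bond of the ring ends as the triple bond of the departing molecule.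

B: Energies are electronic, at B3LYP-D3(BJ)/def2-SVP; the barrier is counted from the minimum at the reactant end of the path; each number in a solvent rests on single points at the gas-phase geometries and is set against the gas phase; 0.5 kcal/mol or less counts as about the same.

A: In the calculation, this step has a barrier of 8.4 kcal/mol in the gas phase.

B: With the conductor-like model, acetonitrile raises the barrier by 1.8 kcal/mol; toluene raises it by 1.0 kcal/mol.

A: With SMD, acetonitrile raises the barrier by 2.3 kcal/mol; toluene raises it by 1.1 kcal/mol.

B: Which of the two continuum models is used, the conductor-like one or SMD, moves the barrier by no more than 0.5 kcal/mol for either solvent.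

A: Charges are IAO charges.

B: The labelled atoms are the ring atoms C1, C2, C3, C6, N7 and N9 as drawn: C3-N9 and C2-N7 break, C3-C1 and C6-C2 rise to double bonds, C1-C6 drops to a single bond, and N7-N9 rises to a triple bond.

A: Signs aside, the labelled atoms bear about as much charge at the transition state as at the reactant end of the path. In every 100 steps computed alike whose labelled atoms bear about as much charge, signs aside, at the transition state, acetonitrile in the conductor-like model lowers the barrier in 48, raises it in 17 and leaves it about the same in 35: this step belongs to the 17 with the higher barrier; in SMD acetonitrile raises this step's barrier.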